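A: The forecaster saw the structures and the bonds that change, and it saw no number of the calculation. The reaction as drawn is `O=C1N[C@H](Cc2[c:2](ncn12)[Cl:5])C(=O)OC.c1cccc[c:7]1[O-:1]>>c12n(cn[c:2]1[O:1][c:7]1ccccc1)C(N[C@H](C2)C(=O)OC)=O.[Cl-:5]`.

B: What class of step is that?

A: As drawn, the step is an attack by an anionic nucleophile on an aromatic carbon that bears a halogen.

B: What can be read off the drawing alone?

A: The substrate carries chlorine on C2, a member of a five-membered ring with two nitrogens. A six-membered ring is fused to it and bears the ester group. The phenoxide has its formal negative charge on O1, which is bonded to C7. C2-O1 forms and C2-Cl5 breaks in the same step, and chloride leaves as the second product.

B: How did the forecaster get from there to a barrier?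

A: It reasoned that the phenoxide in the gas phase would be strongly attracted to the substrate, as an ion to a dipole. The forecaster argued that this attraction would pull the electronic energy of the transition state down to about that of the separated molecules. It reasoned that joining two species into one would cost free energy at standard pressure, so the free barrier should come out positive.

B: And the two bonds?

A: The forecaster judged the phenoxide a modest nucleophile and the ring only moderately activated, so it expected a fairly advanced transition state. It expected the carbon-oxygen distance to have shortened while staying above a normal single bond. It also expected the carbon-chlorine bond to have stretched clearly, since it pictured chloride departure accompanying the attack in one concerted step.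

B: Now the calculation. What stands behind its numbers?

A: OrbMol v2 (a neural network potential) yielded both geometries and energies. The scale is gas-phase free energy (low modes after Grimme, at 298 K and 1 atm), from the separated molecules. The barrier rests on a single initial conformer.

B: What is the barrier?

A: The climb comes out as a 26.3 kcal/mol barrier. The blind guess of 15.0 kcal/mol for the barrier was 11.3 kcal/mol too low.

B: And the balance of the whole step?

A: For the two sides there is a -14.7 kcal/mol reaction energy between the separated, relaxed molecules of both sides.

B: What does the saddle point look like in terms of electrons?

A: GFN2-xTB supplied the Wiberg bond orders and the charges. Between the partners, the phenoxide has given up electron density at the transition state, and the substrate has taken up electron density at the saddle point. The bonds at that point show C2-O1 with a bond order of 0.59 in the transition state, C2-Cl5 with a bond order of 0.76 and C7-O1 with a bond order of 1.17.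

B: Which distances belong to the bond that forms?

A: The product has C2-O1 at 1.37 Å at the path's product end, and the saddle point has C2-O1 measuring 1.70 Å in the transition structure. The forecast of 1.85 Å for C2-O1 came out 0.15 Å too long.

B: And the bond that breaks?

A: The reactant has C2-Cl5 measuring 1.72 Å at the path's reactant end, and the saddle point has a C2-Cl5 distance of 1.89 Å at the saddle point. The forecast of 2.10 Å for C2-Cl5 proved 0.21 Å too long. The potential was trained to match ωB97M-V with def2-TZVPD. One shift fitted to DFT on related steps lowered the energy of the saddle point by three tenths of a kcal/mol.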